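`C[C:5]1=[C:9](c2ccoc2)[CH2:1][S:8](=O)(=O)[CH2:3]1>>C[C:5]([C:9](c1ccoc1)=[CH2:1])=[CH2:3].O=[S:8]=O`

`C[C:5]1=[C:9](F)[CH2:1][S:8](=O)(=O)[CH2:3]1>>C[C:5]([C:9](F)=[CH2:1])=[CH2:3].O=[S:8]=O`

One class holds both reactions shown: taken from left to right as drawn, either one is a cheletropic loss of sulfur dioxide from a 3-sulfolene to a diene.

The single change between the two structures is the group on C9: a 3-furyl group in the 3-furyl member, a fluorine atom in the fluoro member. The left-hand side of each reaction holds one molecule, built on a five-membered ring. The ring runs S8, C1, C9, C5, C3 and back to S8; S8 carries two oxygen atoms, C5 carries a methyl group, and a double bond joins C9 and C5. The right-hand side holds two molecules: sulfur dioxide, made up of S8 and its two oxygen atoms, and an open-chain diene with the carbon sequence C1, C9, C5, C3. The bond changes are the same in both reactions. C1-S8 and C3-S8 are lost, so the ring is open on the right-hand side. C1-C9 and C5-C3 each rise to a double bond, and C9-C5 drops to a single bond. The varied group stands directly on C9, an atom whose bonds change, on both sides. On the left-hand side C1 lies between C9 and S8; on the right-hand side C9 is an inner carbon of the diene.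

Only the level changes; the reaction energies stay electronic and in the gas phase; structures are not part of the comparison: reactants and products are those optimised at B3LYP-D3(BJ)/def2-SVP for both levels; for both members the reaction energy is taken between the separate, relaxed molecules of the two sides, right-hand side less left-hand side; which member has the lower, that is the more negative, reaction energy is said only for differences above 1.0 kcal/mol.

At B3LYP-D3(BJ)/def2-SVP the reaction energy of the 3-furyl member is 11.9 kcal/mol and that of the fluoro member 5.1 kcal/mol: a difference of 6.8 kcal/mol, and the fluoro member lies lower.

At ωB97M-V/def2-TZVP, 20.3 kcal/mol is computed as the reaction energy of the 3-furyl member, 15.1 kcal/mol as that of the fluoro member: a difference of 5.2 kcal/mol, and the fluoro member lies lower.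

The fluoro member's reaction energy less the 3-furyl member's equals the energy of an exchange on paper, in which the fluoro member's reaction runs forwards and the 3-furyl member's backwards.

Putting ωB97M-V/def2-TZVP in place of B3LYP-D3(BJ)/def2-SVP shifts the 3-furyl member's reaction energy by +8.4 kcal/mol and the fluoro member's by +10.0 kcal/mol; the difference was -6.8 kcal/mol and becomes -5.2 kcal/mol: a change of 1.6 kcal/mol.

For this class the count runs over 397 pairs, which draw on 293 reactions: a reaction energy shifts by 9.1 kcal/mol in the median, a difference by 0.7 kcal/mol (sizes only); eight in ten differences change by 1.5 kcal/mol at most; a lower member is named at B3LYP-D3(BJ)/def2-SVP in 300 pairs; at ωB97M-V/def2-TZVP that member stays lower in 269, gives way in none, and the call is too close in 31; this pair was itself counted.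

In the case of one more pair from this class, estimate the difference at ωB97M-V/def2-TZVP by the one at B3LYP-D3(BJ)/def2-SVP; eight times out of ten the two lie within 1.5 kcal/mol; of the 300 ranked pairs the ranking survives in 269; for a single reaction energy the median shift is 9.1 kcal/mol, two times the difference's 0.7 kcal/mol or more; the 1.5 kcal/mol reflects how the differences scatter, not how accurate either level is.

Carried over unchanged, this pair's difference would be off by 1.6 kcal/mol, outside the 1.5 kcal/mol allowed; the fluoro member stays the lower member, at B3LYP-D3(BJ)/def2-SVP and at ωB97M-V/def2-TZVP.

How often such an estimate holds was counted on some computed cases of the class; for further cases it may hold less often.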